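On seeing `[H]/N=[CH:9]/[O:4][CH2:3][N:7](C)[CH:6]=[CH2:8]>>[O:4]=[CH2:3].[H]/N=[CH:9]/[CH2:8]/[CH:6]=[N:7]\C`, the forecaster thought of a pericyclic fragmentation. Read the drawing atom by atom. N7 bears a methyl group, the methylene carbon C3 and a vinyl group, in which C6 is joined by its double bond to C8. C3 is joined to O4, and O4 is joined to C9, which keeps its double bond to the imine nitrogen. That makes a chain of six atoms: C8, C6, N7, C3, O4, C9. The drawn products say what has to happen. C9-C8 forms, C9-O4 breaks and C3-N7 breaks. C3-O4 rises to a double bond, and those two atoms leave as formaldehyde. N7-C6 rises to a double bond and C6-C8 drops to a single bond.

The forecaster reasoned that the arrival of C8 at C9 would force O4 off C9 in the same event. It thought the enamine end would push and the leaving oxygen would pull. The forecaster judged that three sigma bonds changing at once and one fragment leaving whole should make the barrier costlier than that of a clean sigmatropic shift. At the transition state C3-N7 should already be well stretched, and C9-O4 should be stretched a little less. The forecaster reasoned that bond breaking and bond making would be balanced, so the transition state should sit midway between reactant and product.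

Now the optimised structures, beginning with the carbon-oxygen bond at C9. The path runs from C9-O4 at 1.35 Å at the reactant end of the path to C9-O4 at 1.83 Å at the transition state. The forecast of 1.95 Å for C9-O4 came out 0.12 Å too long, which counts as a hit. Now the link between C3 and N7. In the calculation it runs from C3-N7 at 1.42 Å at the reactant end of the path to C3-N7 at 1.59 Å at the transition state. The forecast of 2.05 Å for C3-N7 came out 0.46 Å too long. The new bond between C9 and C8 stands at C9-C8 at 1.82 Å on the way to C9-C8 at 1.51 Å at the product end of the path.

What does the step cost? For that question, energies are given in electronic energy at ωB97M-V/def2-TZVP//B3LYP-D3(BJ)/def2-SVP in the gas phase, unless something else is named, and a barrier is counted from the minimum at the reactant end of the path. The balance of the step is a reaction energy in electronic energy between the minima at the two ends of the path at ωB97M-V/def2-TZVP//B3LYP-D3(BJ)/def2-SVP in the gas phase that comes to 17.0 kcal/mol. For the climb itself, on the geometries optimised at B3LYP-D3(BJ)/def2-SVP, the saddle point's and those of the minima on both sides, the barrier in electronic energy above the minimum at the reactant end of the path in the gas phase comes to 70.6 kcal/mol at B3LYP-D3(BJ)/def2-SVP, 74.0 kcal/mol at M06-2X/def2-TZVP and 73.4 kcal/mol at ωB97M-V/def2-TZVP. The blind forecast of 36.0 kcal/mol for the barrier in electronic energy above the minimum at the reactant end of the path at ωB97M-V/def2-TZVP//B3LYP-D3(BJ)/def2-SVP in the gas phase came out 37.4 kcal/mol too low.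

Back to the saddle point and the state of each bond. For this, the bond orders are of Wiberg's kind, in the IAO basis and the charges are IAO charges, at B3LYP-D3(BJ)/def2-SVP. Three bonds carry the event: a C9-C8 bond order of 0.62 at the transition state, a C9-O4 bond order of 0.48 and a C3-N7 bond order of 0.76. The three remaining links stand at a C3-O4 bond order of 1.20, an N7-C6 bond order of 1.38 and a C6-C8 bond order of 1.31. The bond order of C3-N7 at the transition state, 0.76, is larger than that of C9-O4, 0.48. Around the oxygen, the path runs from a charge of -0.34 e on O4 at the reactant end of the path to a charge of -0.50 e on O4 at the transition state. At the vinyl end the same stretch goes from a charge of -0.39 e on C8 at the reactant end of the path to a charge of -0.28 e on C8 at the transition state. In percentage terms, C9-C8 has made 62% of its change in bond order, C9-O4 has made 55% of its change in bond order, and C3-N7 has made 28% of its change in bond order. At the transition state, C9-O4 is further along than C3-N7, and along the path C9-C8 changes before C3-N7. The path runs in one stage, with a synchronicity of 0.79 at the transition state. The three forming and breaking bonds have made 48% of their change in bond order on average at the transition state. The blind forecast that the transition state would be central holds: this is a central transition state.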